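How high is the barrier of this step, when one saddle point can be quoted as so many different numbers?

Start with the drawing, `c1ccc([C:6]2=[CH:2][CH:7]=[CH:4]C2)cc1.FC(F)[CH:8]=[O:1]>>FC(F)[C@H:8]1[C@H:4]2C[C@:6](c3ccccc3)([CH:2]=[CH:7]2)[O:1]1`: a phenyl group sits on C6, one end of the diene in the five-membered ring, and a difluoromethyl group sits on C8, the carbonyl carbon of the aldehyde. C4-C8 forms and C6-O1 forms. C8-O1, C2-C6 and C4-C7 each drop to a single bond, and C7-C2 rises to a double bond. At the transition state the reacting atoms form a ring of six atoms, on the exo path.

The step drawn here, read from left to right, is a hetero-Diels-Alder reaction of a diene with a heterodienophile.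

The forecaster reasoned that the phenyl group would stabilize positive character at C6 and that the fluorines would make C8 more electrophilic. It reasoned that this polarization and the cyclopentadiene frame should ease the climb. The forecaster judged that an aldehyde would still be a weak dienophile. On the energy of the whole step, the forecaster reasoned that two pi bonds would give way to two sigma bonds. It thought that the phenyl group would lose conjugation once C6 turned into a saturated bridgehead. The forecaster concluded that the step should be clearly downhill and less so than an all-carbon case.

Unless something else is named, an energy here is an electronic energy at ωB97M-V/def2-TZVP on geometries from B3LYP-D3(BJ)/def2-SVP in the gas phase and a barrier is counted from the separated molecules.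

The saddle point carries a 12.7 kcal/mol barrier in electronic energy above the separated molecules at ωB97M-V/def2-TZVP//B3LYP-D3(BJ)/def2-SVP in the gas phase. For this climb, the blind forecast of 18.0 kcal/mol for the barrier in electronic energy above the separated molecules at ωB97M-V/def2-TZVP//B3LYP-D3(BJ)/def2-SVP in the gas phase proved 5.3 kcal/mol too high.

Now walk through the other kinds of energy. Zero-point energy comes first, with a 14.7 kcal/mol barrier in electronic energy with zero-point energy above the separated molecules at ωB97M-V/def2-TZVP//B3LYP-D3(BJ)/def2-SVP in the gas phase. Enthalpy is next, with a 13.8 kcal/mol barrier in enthalpy above the separated molecules at ωB97M-V/def2-TZVP//B3LYP-D3(BJ)/def2-SVP in the gas phase. The climb that enters the rate of a step is the one to the saddle point with thermal motion and entropy counted in. The first such figure is a 28.4 kcal/mol barrier in free energy (harmonic, 1 atm) above the separated molecules at ωB97M-V/def2-TZVP//B3LYP-D3(BJ)/def2-SVP in the gas phase. A molar standard state gives a 26.5 kcal/mol barrier in free energy (harmonic, 1 M) above the separated molecules at ωB97M-V/def2-TZVP//B3LYP-D3(BJ)/def2-SVP in the gas phase. The Grimme treatment of the low modes gives a 29.0 kcal/mol barrier in free energy (low modes after Grimme, 1 atm) above the separated molecules at ωB97M-V/def2-TZVP//B3LYP-D3(BJ)/def2-SVP in the gas phase. That treatment at the molar standard state gives a 27.1 kcal/mol barrier in free energy (low modes after Grimme, 1 M) above the separated molecules at ωB97M-V/def2-TZVP//B3LYP-D3(BJ)/def2-SVP in the gas phase.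

Next comes the level of theory: one set of structures, the saddle point and the minima on both sides as optimised at B3LYP-D3(BJ)/def2-SVP, gives a barrier in electronic energy above the separated molecules in the gas phase of 9.2 kcal/mol at B3LYP-D3(BJ)/def2-SVP, 12.7 kcal/mol at B3LYP-D3(BJ)/def2-TZVP, 10.7 kcal/mol at M06-2X/6-31G(d), 11.9 kcal/mol at ωB97X-D/def2-SVP and 12.7 kcal/mol at ωB97M-V/def2-TZVP. Against the geometry's own level, from B3LYP-D3(BJ)/def2-SVP to B3LYP-D3(BJ)/def2-TZVP//B3LYP-D3(BJ)/def2-SVP the barrier, counted from the separated molecules, rises by 3.5 kcal/mol; both barriers are in electronic energy in the gas phase. Likewise, from B3LYP-D3(BJ)/def2-SVP to M06-2X/6-31G(d)//B3LYP-D3(BJ)/def2-SVP the barrier, counted from the separated molecules, rises by 1.5 kcal/mol; both barriers are in electronic energy in the gas phase. The third comparison is this: from B3LYP-D3(BJ)/def2-SVP to ωB97X-D/def2-SVP//B3LYP-D3(BJ)/def2-SVP the barrier, counted from the separated molecules, rises by 2.7 kcal/mol; both barriers are in electronic energy in the gas phase.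

The medium comes last. The barrier, counted from the separated molecules, falls by 1.7 kcal/mol on the way from the gas phase into a conductor-like polarizable continuum model of acetonitrile, at B3LYP-D3(BJ)/def2-SVP, in electronic energy. The second model of that solvent comes next: the barrier, counted from the separated molecules, moves by 0.7 kcal/mol on the way from the gas phase into the SMD (solvation model based on density) continuum model of acetonitrile, at B3LYP-D3(BJ)/def2-SVP, in electronic energy: the two values count as about the same. The other solvent gets both models: the barrier, counted from the separated molecules, moves by 0.8 kcal/mol on the way from the gas phase into a conductor-like polarizable continuum model of toluene, at B3LYP-D3(BJ)/def2-SVP, in electronic energy: the two values count as about the same, and the barrier, counted from the separated molecules, moves by 0.4 kcal/mol on the way from the gas phase into the SMD (solvation model based on density) continuum model of toluene, at B3LYP-D3(BJ)/def2-SVP, in electronic energy: the two values count as about the same.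

Where does the step lead? The path ends with a reaction energy that comes to -7.3 kcal/mol in electronic energy between the minima at the two ends of the path at B3LYP-D3(BJ)/def2-SVP in the gas phase. It also has a reaction energy that comes to -13.1 kcal/mol in electronic energy between the minima at the two ends of the path at ωB97M-V/def2-TZVP//B3LYP-D3(BJ)/def2-SVP in the gas phase. The two sides show a reaction energy that comes to -17.9 kcal/mol in electronic energy between the separate, relaxed molecules of the two sides at ωB97M-V/def2-TZVP//B3LYP-D3(BJ)/def2-SVP in the gas phase. The blind forecast of -19.0 kcal/mol for the reaction energy in electronic energy between the separate, relaxed molecules of the two sides at ωB97M-V/def2-TZVP//B3LYP-D3(BJ)/def2-SVP in the gas phase proved 1.1 kcal/mol too low, which counts as a hit.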